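Of the bonds to be made and broken in `CC(=O)[CH:6]=[N+:5]=[N-:7].CS(=O)(=O)/[N:1]=[CH:4]/C>>CC(=O)[C@@H:6]1[N:5]=[N:7][N:1](S(C)(=O)=O)[C@@H:4]1C`, C6-C4 and N7-N1 are the two new ones. The step drawn here, read from left to right, is a 1,3-dipolar cycloaddition of a diazo compound to an imine. The diazo compound offers a chain of three atoms: C6, N5 and N7. C6 carries one hydrogen and an acetyl group, whose carbonyl carbon is bonded directly to C6. N5 is the central nitrogen and bears the formal positive charge, while N7 is the terminal nitrogen and bears the formal negative charge. C6-N5 and N5-N7 are both drawn as double bonds. The imine offers a double bond between C4 and N1. C4 carries one hydrogen and a methyl group. N1 carries a methanesulfonyl group, attached through its sulfur, which also holds two oxygens and a methyl group.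

The two ends of the diazo chain are the atoms that meet the imine. C6 joins the carbon C4, and N7 joins the nitrogen N1, so carbon pairs with carbon and nitrogen with nitrogen. Nothing is broken outright. C6-N5 drops to a single bond. C4-N1 drops to a single bond. N5-N7 is drawn as a double bond on both sides of the arrow. The acetyl group, the methyl group on C4 and the methanesulfonyl group keep their own bonds as drawn. At the saddle point the reacting atoms form a ring of five atoms, and the carbonyl of the acetyl group is s-cis to the reacting C6-N5 double bond.

New in the product is a five-membered ring of two carbons and three nitrogens, free of formal charges. C6 and C4 are now stereocentres with their configurations drawn, C6 bearing the acetyl group and C4 the methyl group, each with its hydrogen, and N1 bears the methanesulfonyl group as a ring nitrogen with three single bonds.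

B3LYP-D3(BJ)/def2-SVP for energies, geometries and harmonic frequencies alike, ideal gases at 298.15 K and 1 atm each; in this class two molecules meet at the saddle point, and barriers count from the separated molecules. From electronic to Gibbs free energy a barrier adds three changes: zero-point energy, thermal enthalpy, and entropy times minus the temperature. In electronic energy 11.4 kcal/mol, in free energy 26.7 kcal/mol: this reaction's correction comes to +15.3 kcal/mol. Two molecules become one unit at the saddle point, so free motion turns into vibration: the entropy term alone comes to +14.5 kcal/mol. In the 54 reactions counted for this class the median correction is +14.7 kcal/mol, four in five from +13.8 kcal/mol to +15.8 kcal/mol; here it lies inside that range. For a further reaction of the class: its electronic barrier plus 14.7 kcal/mol, margin 1.1 kcal/mol: enough in at least four of five counted reactions. Here: 26.1 kcal/mol by the sum, 26.7 kcal/mol by the calculation: 0.6 kcal/mol apart, inside the margin.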